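The first thought on seeing these reactants and products concerns a single oxygen and a single carbon: `c12c(C(N(C)CC([O-:3])=O)=O)c(ccc2c(C(F)(F)F)c(OC)cc1)OC.C[CH2:2][Br:9]>>C(N(C(c1c2c(ccc1OC)c(C(F)(F)F)c(OC)cc2)=O)C)C(=O)[O:3][CH2:2]C.[Br-:9]`. The step is a displacement of halide from an alkyl halide by a carboxylate. O3 is one oxygen of the carboxylate, and C2 is the methylene carbon of the bromoethane that carries Br9. The substrate also has two methoxy groups and a trifluoromethyl group on two fused rings, and an amide links those rings to the carboxylate through a methylene carbon. In the drawn product O3-C2 is a new bond, and C2-Br9 is lost.

The forecaster reasoned that O3 would attack C2 from the back while bromide would leave from the opposite side. The large aromatic part was thought to act only through mild polarisation. That polarisation should slightly reduce the nucleophilicity of the carboxylate. The forecaster judged the carboxylate a moderate nucleophile, since its charge would be shared between two oxygens. The forecaster assumed that the anion would begin bound to the bromoethane through weak contacts with its hydrogens. That binding would have to be partly given up at the transition state. The methyl group on C2 was thought to add hindrance compared with a methyl halide, and that hindrance should raise the barrier. The forecaster concluded with one figure for the free energy barrier.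

The forecaster reasoned that bromide would be a far more stable anion than the carboxylate. That should favour a somewhat early transition state, though a central one. The forecaster expected C2-Br9 to be clearly stretched there. O3-C2 should stay well above its final length. The forecaster committed to one length for each of the two bonds.

Both energies and geometries come from a neural network potential, OrbMol v2. Gas-phase free energy (1 atm, 298 K, Grimme's treatment of low modes) is meant, counted from the partners' complex, unless noted.

Now the height of the step. The calculation arrives at a barrier that comes to 15.9 kcal/mol. The blind guess of 17.0 kcal/mol for the barrier turned out 1.1 kcal/mol too high. The path was followed from one initial conformer.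

Charges and bond orders come in next. Bond orders (Wiberg) and charges were taken from GFN2-xTB. On the two partners, the substrate has given up charge at the saddle point and the bromoethane has taken up charge at the transition state.

The bond to bromine comes next. The reactant has C2-Br9 of length 1.98 Å in the path's first minimum. The saddle point carries a C2-Br9 bond order of 0.53 in the transition state, and its computed structure has C2-Br9 at 2.46 Å at the saddle. The forecast of 2.40 Å for C2-Br9 came out 0.06 Å too short.

On the oxygen side, the product has O3-C2 of length 1.46 Å at the product end. The saddle point carries an O3-C2 bond order of 0.29 at the transition state, with O3-C2 of length 2.07 Å in the transition state. The forecast of 2.05 Å for O3-C2 proved 0.02 Å too short. The potential imitates ωB97M-V/def2-TZVPD.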